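Bonds to make and break in `C[C:1](C)=[C:5]=O.CC[C:6](C)=[C:8]=O>>CC[C@@:6]1(C)[C:5](=O)[C:1](C)(C)[C:8]1=O`: C1-C8 and C5-C6 form, and no bond breaks outright. The step drawn here, read from left to right, is a [2+2] cycloaddition of two ketenes to a cyclobutane-1,3-dione.

One partner is dimethylketene, `C[C:1](C)=[C:5]=O`. C1 is its substituted end and carries two methyl groups. C5 is its central carbon, double-bonded to C1 on one side and to oxygen on the other. The other partner is ethylmethylketene, `CC[C:6](C)=[C:8]=O`. C6 is the substituted end of this one, with one methyl group and one ethyl group. C8 is its central carbon, double-bonded to C6 and to oxygen. None of the four labelled carbons carries a hydrogen.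

The pairing is crossed: the substituted end of each ketene bonds to the central carbon of the other. C1 bonds to C8, and C6 bonds to C5. C1-C5 drops to a single bond, and C6-C8 drops to a single bond. The carbon-oxygen double bonds at C5 and C8 stay as drawn, and the methyl and ethyl groups stay on their carbons. No atom is lost: the product holds every atom of both ketenes.

What is new in `CC[C:6]1(C)[C:5](=O)[C:1](C)(C)[C:8]1=O` is a four-membered carbon ring, closed by the two new bonds, in which C5 and C8 alternate with C1 and C6. C5 and C8 are now ring ketone carbons. C1 now bears two methyl groups and two ring bonds, and C6 bears a methyl group, an ethyl group and two ring bonds.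

Electronic energies in the gas phase, barriers from the separated molecules; both levels on geometries from B3LYP-D3(BJ)/def2-SVP. 14.7 kcal/mol at B3LYP-D3(BJ)/def2-SVP, 18.6 kcal/mol at B3LYP-D3(BJ)/def2-TZVP: this step's barrier moves by +3.9 kcal/mol between the two. Over 99 steps of the class, computed alike, that change has a median of +3.0 kcal/mol; its middle eight tenths run from +1.7 kcal/mol to +4.0 kcal/mol: this step lies inside that span. In eight of ten or more of these steps the class's median, added to the barrier at B3LYP-D3(BJ)/def2-SVP, gave the barrier at B3LYP-D3(BJ)/def2-TZVP to within 1.3 kcal/mol: on a next step of the class computed alike allow for that much. For this step the sum is 17.7 kcal/mol and the barrier at B3LYP-D3(BJ)/def2-TZVP 18.6 kcal/mol: 0.9 kcal/mol apart, within the allowance.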